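`COc1ccccc1[N:6]=[N+:9]=[N-:3].C1[CH:5]=[CH:8]1`

Let us start at the board with the bonds. N6-C5 forms and N3-C8 forms; these are the two new bonds. The partners are the aryl azide `COc1ccccc1[N:6]=[N+:9]=[N-:3]` and the three-membered ring alkene `C1[CH:5]=[CH:8]1`. N6 is the azide nitrogen that carries the methoxyphenyl ring, N9 is the middle nitrogen with the formal positive charge, and N3 is the terminal nitrogen with the formal negative charge. C5 and C8 are the two doubly bonded carbons of the small ring.

Now we follow the electrons as drawn. N6-N9 drops to a single bond. C5-C8 drops to a single bond as well, and it stays as the bond shared by the two rings of the product `COc1ccccc1[N:6]1[N:9]=[N:3][C@H:8]2C[C@@H:5]12`. The formal charges on N9 and N3 are gone in the product, and N9 and N3 are drawn with a double bond between them. At the saddle point the reacting atoms N6, N9, N3, C8 and C5 form a ring of five atoms.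

That is what the drawing tells us. What it leaves open is the energy. How high is the saddle point above the two free molecules, and how does the answer depend on the level we name beside it? All structures were optimised at B3LYP-D3(BJ)/def2-SVP, and every other level is a single point on those structures.

One convention before any energy goes on the board: unless something else is named, an energy here is an electronic energy at B3LYP-D3(BJ)/def2-SVP in the gas phase, and a barrier is counted from the separated molecules.

At the geometry's own level the calculation finds an 8.8 kcal/mol barrier in electronic energy above the separated molecules at B3LYP-D3(BJ)/def2-SVP in the gas phase. For the whole step it returns a -52.7 kcal/mol reaction energy in electronic energy between the separate, relaxed molecules of the two sides at B3LYP-D3(BJ)/def2-SVP in the gas phase.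

We keep the name of the method and exchange the basis set. The single points then yield a 7.4 kcal/mol barrier in electronic energy above the separated molecules at B3LYP-D3(BJ)/6-31G(d)//B3LYP-D3(BJ)/def2-SVP in the gas phase. Against our starting value, going from B3LYP-D3(BJ)/def2-SVP to B3LYP-D3(BJ)/6-31G(d)//B3LYP-D3(BJ)/def2-SVP, in electronic energy in the gas phase, lowers the barrier, counted from the separated molecules, by 1.5 kcal/mol.

Next we take the level whose name lacks the dispersion label. Here we write down a 13.1 kcal/mol barrier in electronic energy above the separated molecules at B3LYP/6-31G(d)//B3LYP-D3(BJ)/def2-SVP in the gas phase. As for the shift, going from B3LYP-D3(BJ)/def2-SVP to B3LYP/6-31G(d)//B3LYP-D3(BJ)/def2-SVP, in electronic energy in the gas phase, raises the barrier, counted from the separated molecules, by 4.2 kcal/mol.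

Two levels with other names remain. For the one with the range-separated name we get a 13.4 kcal/mol barrier in electronic energy above the separated molecules at ωB97X-D/6-311+G(d,p)//B3LYP-D3(BJ)/def2-SVP in the gas phase, and going from B3LYP-D3(BJ)/def2-SVP to ωB97X-D/6-311+G(d,p)//B3LYP-D3(BJ)/def2-SVP, in electronic energy in the gas phase, raises the barrier, counted from the separated molecules, by 4.5 kcal/mol. Its value for the whole step is a -56.4 kcal/mol reaction energy in electronic energy between the separate, relaxed molecules of the two sides at ωB97X-D/6-311+G(d,p)//B3LYP-D3(BJ)/def2-SVP in the gas phase.

What does the remaining level say about the same saddle point? It comes out with a 15.9 kcal/mol barrier in electronic energy above the separated molecules at M06-2X/def2-TZVP//B3LYP-D3(BJ)/def2-SVP in the gas phase. The step as a whole has a -52.0 kcal/mol reaction energy in electronic energy between the separate, relaxed molecules of the two sides at M06-2X/def2-TZVP//B3LYP-D3(BJ)/def2-SVP in the gas phase. And for the last line on the board, going from B3LYP-D3(BJ)/def2-SVP to M06-2X/def2-TZVP//B3LYP-D3(BJ)/def2-SVP, in electronic energy in the gas phase, raises the barrier, counted from the separated molecules, by 7.1 kcal/mol.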